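The sulfine `O=C(C(F)(F)F)[C:1](C(=O)C(F)(F)F)=[S+:9][O-:5]` carries two trifluoroacetyl groups on C1, and C1 is double-bonded to S9, which bears a formal positive charge and holds O5 with a formal negative charge. In the alkyne `C[C:4]#[C:8]Br`, a methyl group stands on C4 and a bromine atom on C8. The step as drawn is `O=C(C(F)(F)F)[C:1](C(=O)C(F)(F)F)=[S+:9][O-:5].C[C:4]#[C:8]Br>>C[C:4]1=[C:8](Br)[C:1](C(=O)C(F)(F)F)(C(=O)C(F)(F)F)[S:9][O:5]1`. As drawn, from left to right, this step is a 1,3-dipolar cycloaddition of a sulfine (a thiocarbonyl oxide) to an alkyne. Two bonds form, C1-C8 and O5-C4, and they close a five-membered ring of C1, C8, C4, O5 and S9 in the product. C1-S9 drops to a single bond, and the triple bond of the alkyne is drawn as a double bond in the product.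

The saddle point and the minima on both sides were optimised at B3LYP-D3(BJ)/def2-SVP in the gas phase, and at that saddle point the reacting atoms form a ring of five atoms. Every other level here is a single point on those geometries. How high is the barrier of this step, how large is the reaction energy, and how far do the numbers differ from level to level? Unless the sentence names something else, read every energy as electronic energy at B3LYP-D3(BJ)/def2-SVP in the gas phase and every barrier as measured from the separated molecules. On those geometries the step has a barrier of 9.3 kcal/mol at B3LYP-D3(BJ)/def2-SVP in the gas phase, in electronic energy, above the separated molecules. For the whole step the calculation finds a reaction energy of -70.0 kcal/mol at B3LYP-D3(BJ)/def2-SVP in the gas phase, in electronic energy, between the separate, relaxed molecules of the two sides.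

What do the single points give? The first of them yields a barrier of 20.1 kcal/mol at B3LYP/6-31G(d)//B3LYP-D3(BJ)/def2-SVP in the gas phase, in electronic energy, above the separated molecules. For the reaction it yields a reaction energy of -57.7 kcal/mol at B3LYP/6-31G(d)//B3LYP-D3(BJ)/def2-SVP in the gas phase, in electronic energy, between the separate, relaxed molecules of the two sides. Set against B3LYP-D3(BJ)/def2-SVP, B3LYP/6-31G(d)//B3LYP-D3(BJ)/def2-SVP raises the barrier, counted from the separated molecules, by 10.8 kcal/mol; both barriers are in electronic energy in the gas phase. The next single point uses the same basis set and comes to a barrier of 8.8 kcal/mol at B3LYP-D3(BJ)/6-31G(d)//B3LYP-D3(BJ)/def2-SVP in the gas phase, in electronic energy, above the separated molecules. Beside it stands a reaction energy of -68.5 kcal/mol at B3LYP-D3(BJ)/6-31G(d)//B3LYP-D3(BJ)/def2-SVP in the gas phase, in electronic energy, between the separate, relaxed molecules of the two sides. Set against B3LYP-D3(BJ)/def2-SVP, B3LYP-D3(BJ)/6-31G(d)//B3LYP-D3(BJ)/def2-SVP moves the barrier, counted from the separated molecules, by 0.5 kcal/mol: the two values count as about the same; both barriers are in electronic energy in the gas phase.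

The basis set now changes, and this single point has a barrier of 17.6 kcal/mol at B3LYP-D3(BJ)/def2-TZVP//B3LYP-D3(BJ)/def2-SVP in the gas phase, in electronic energy, above the separated molecules. For the reaction it has a reaction energy of -52.4 kcal/mol at B3LYP-D3(BJ)/def2-TZVP//B3LYP-D3(BJ)/def2-SVP in the gas phase, in electronic energy, between the separate, relaxed molecules of the two sides. Set against B3LYP-D3(BJ)/def2-SVP, B3LYP-D3(BJ)/def2-TZVP//B3LYP-D3(BJ)/def2-SVP raises the barrier, counted from the separated molecules, by 8.3 kcal/mol; both barriers are in electronic energy in the gas phase. The method then changes on that same basis set, which brings a barrier of 17.8 kcal/mol at PBE0-D3(BJ)/def2-TZVP//B3LYP-D3(BJ)/def2-SVP in the gas phase, in electronic energy, above the separated molecules. Alongside comes a reaction energy of -60.3 kcal/mol at PBE0-D3(BJ)/def2-TZVP//B3LYP-D3(BJ)/def2-SVP in the gas phase, in electronic energy, between the separate, relaxed molecules of the two sides. Set against B3LYP-D3(BJ)/def2-SVP, PBE0-D3(BJ)/def2-TZVP//B3LYP-D3(BJ)/def2-SVP raises the barrier, counted from the separated molecules, by 8.5 kcal/mol; both barriers are in electronic energy in the gas phase. The last single point uses the basis set of the geometries with a further method, and its barrier entry is a barrier of 17.0 kcal/mol at ωB97X-D/def2-SVP//B3LYP-D3(BJ)/def2-SVP in the gas phase, in electronic energy, above the separated molecules. The reaction entry is a reaction energy of -73.5 kcal/mol at ωB97X-D/def2-SVP//B3LYP-D3(BJ)/def2-SVP in the gas phase, in electronic energy, between the separate, relaxed molecules of the two sides. Set against B3LYP-D3(BJ)/def2-SVP, ωB97X-D/def2-SVP//B3LYP-D3(BJ)/def2-SVP raises the barrier, counted from the separated molecules, by 7.7 kcal/mol; both barriers are in electronic energy in the gas phase.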